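The reactant `O[C@H]1CCOC1` is a tetrahydrofuran ring with a hydroxyl group on one carbon, and the carbon next to that one is a methylene that also carries the ring oxygen. With labels on the reacting atoms, the step is drawn as `C1C[C@H:4]([OH:7])[CH2:9]O1>>C(C[CH:4]=[O:7])O[CH3:9]`. Steps of two public data sets, computed anew, with the same pattern of forming, breaking and order-changing bonds between the same elements make up its class.

Take the left side atom by atom. The ring has five members, four carbons and one oxygen. C4 carries one hydrogen, the hydroxyl oxygen O7 and two ring carbons: C9 and an unlabelled methylene. The drawing gives C4 a defined configuration, and it is the one stereocentre in the molecule. O7 bears H7, the hydroxyl hydrogen. C9 carries two hydrogens and is bonded to C4 and to the ring oxygen. That ring oxygen is not a reacting atom, and neither are the two unlabelled methylene carbons; each keeps its bonds on both sides of the arrow. No other molecule takes part: one molecule goes in, one comes out, and both have the same atoms.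

Among the named atoms, one bond forms and two break. H7 leaves O7: the O7-H7 bond breaks and the C9-H7 bond forms. The C4-C9 bond breaks and the ring opens. The O7-C4 bond rises to a double bond. At the saddle point, C4, O7, H7 and C9 form a ring of four atoms. The product `[CH3:9]OCC[CH:4]=[O:7]` is an open chain. C4 is now an aldehyde carbon that has kept its one hydrogen, with O7 as its carbonyl oxygen, and the product has no stereocentre. C9 is now a methyl group on the old ring oxygen, a methyl ether.

Electronic energies in the gas phase, barriers from the minimum at the reactant end of the path; both levels on geometries from B3LYP-D3(BJ)/def2-SVP. This step's barrier is 84.2 kcal/mol at B3LYP/def2-SVP and 84.2 kcal/mol at B3LYP-D3(BJ)/def2-SVP: it moves by 0.0 kcal/mol. The class's own record, 194 steps computed alike: a median move of 0.0 kcal/mol, eight of ten from -0.4 kcal/mol to +0.4 kcal/mol: this step lies inside that span. Between B3LYP/def2-SVP and B3LYP-D3(BJ)/def2-SVP the class's median move is small, 0.0 kcal/mol: on a next step of this class computed alike it is the allowance that counts: 0.4 kcal/mol around the barrier at B3LYP/def2-SVP with the median added, as in eight of ten or more of these steps. For this step too the sum came within the allowance: 84.2 kcal/mol, 0.0 kcal/mol from its barrier at B3LYP-D3(BJ)/def2-SVP; with nothing added the two barriers lie 0.0 kcal/mol apart; this step is itself among the 194 steps counted.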